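Drawn first, the 4-chlorophenyl member, `O=[c:9]1[o:4][c:3](-c2ccc(Cl)cc2)[n:1][s:2]1>>O=[C:9]=[O:4].Clc1ccc([C:3]#[N+:1][S-:2])cc1`, then the isobutyl member, `CC(C)C[c:3]1[n:1][s:2][c:9](=O)[o:4]1>>CC(C)C[C:3]#[N+:1][S-:2].O=[C:9]=[O:4]`.

Read from left to right, both reactions drawn here are of one class: each is a loss of carbon dioxide from a 1,3,4-oxathiazol-2-one to a nitrile sulfide.

What stays the same in both: a five-membered ring, run round as C9, O4, C3, N1, S2 and back to C9, with a carbonyl oxygen outside the ring on C9. Both reactions take this ring apart the same way. Two ring bonds break, C3-O4 and S2-C9, and no new bond forms between separate atoms. C9-O4 rises to a double bond, and C3-N1 ends up drawn as a triple bond. The nitrogen-sulfur bond stays. Two products leave each reaction. One is carbon dioxide, made of C9, O4 and the carbonyl oxygen. The other is the nitrile sulfide, a chain of C3, N1 and S2, drawn with a positive charge on N1 and a negative charge on S2. The one thing changed is the group on C3. In the 4-chlorophenyl member that group is a benzene ring with chlorine opposite the point of attachment; in the isobutyl member it is a branched chain of four carbons, joined through its methylene end. Either way the group sits directly on C3, an atom that loses its bond to O4, and the group's own bond to C3 is untouched.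

A barrier means, for both members, the height above the reactant at its lowest located minimum; every barrier below is an electronic energy in the gas phase; two barriers that lie 1.0 kcal/mol or less apart count as too close to call; one set of geometries, from B3LYP-D3(BJ)/def2-SVP, serves both levels.

For the 4-chlorophenyl member the barrier at M06-2X/def2-TZVP is 40.9 kcal/mol, for the isobutyl member it is 37.6 kcal/mol; the gap is 3.3 kcal/mol, and the lower barrier is the isobutyl member's.

At ωB97M-V/def2-TZVP one finds a barrier of 42.0 kcal/mol for the 4-chlorophenyl member and of 38.6 kcal/mol for the isobutyl member; the gap is 3.4 kcal/mol, and the lower barrier is the isobutyl member's.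

Set against M06-2X/def2-TZVP, ωB97M-V/def2-TZVP moves the 4-chlorophenyl member's barrier by +1.1 kcal/mol and the isobutyl member's by +1.0 kcal/mol; the gap between the two, counted as the isobutyl member's barrier less the 4-chlorophenyl member's, changes from -3.3 kcal/mol to -3.4 kcal/mol, by 0.1 kcal/mol.

Across 189 counted pairs of 157 reactions in this class, the sizes of the moves have these medians: 1.1 kcal/mol for a barrier, 0.1 kcal/mol for a gap; for eight of ten gaps the move is 0.3 kcal/mol or less; of the 97 pairs with a called gap at M06-2X/def2-TZVP the order is the same at ωB97M-V/def2-TZVP for 96, the other way round for none and too close to call for 1; this pair is one of those counted.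

If a further pair of this class is in question, take the gap at M06-2X/def2-TZVP as the estimate of the gap at ωB97M-V/def2-TZVP, usually to within 0.3 kcal/mol; against a gap's 0.1 kcal/mol, a barrier's own median move is 1.1 kcal/mol: twice as much or more; these numbers leave aside how near either level comes to the truth.

This pair's own move of the gap, 0.1 kcal/mol, lies within the 0.3 kcal/mol that covers eight cases of ten; the pair's order holds: the isobutyl member has the lower barrier at M06-2X/def2-TZVP and at ωB97M-V/def2-TZVP.

How often such an estimate holds was counted on some computed cases of the class; for further cases it may hold less often.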